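Question: for the cycloaddition of `[CH2:6]=[CH:5][C:1](=[CH2:2])F` to `C=CC(=O)[CH:3]=[CH2:9]`, which numbers can all be quoted as the barrier of the one saddle point?

Start with the drawn structures. C1 of the diene carries the fluorine and is joined to the methylene end C2 and to C5, which in turn is joined to the methylene end C6. In the ketone, C3 sits next to the carbonyl group and C9 is the methylene end of that vinyl group; the other vinyl group takes no part. C6-C3 forms and C2-C9 forms. C6-C5, C1-C2 and C3-C9 each drop to a single bond, while C5-C1 rises to a double bond. The product is `C=CC(=O)[C@H]1CC=C(F)CC1`, and the reacting atoms form a ring of six atoms at the exo transition state, where the ketone's carbonyl group is s-cis to the reacting C3-C9 double bond.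

The forecaster reasoned that the carbonyl group would pull density out of the reacting vinyl group and ease the addition. It reasoned that the exo shape would cost a small extra amount, so the barrier should lie mid-range for this class. The forecaster argued that trading pi bonds for sigma bonds should release much energy, and it thought that fluorine on the alkene carbon and some lost conjugation would trim the release.

As to convention, energies are given in electronic energy at ωB97M-V/def2-TZVP//B3LYP-D3(BJ)/def2-SVP in the gas phase, unless something else is named, and a barrier is counted from the separated molecules. The saddle point then stands as a 15.8 kcal/mol barrier in electronic energy above the separated molecules at ωB97M-V/def2-TZVP//B3LYP-D3(BJ)/def2-SVP in the gas phase. On the height of the climb, the blind forecast of 19.0 kcal/mol for the barrier in electronic energy above the separated molecules at ωB97M-V/def2-TZVP//B3LYP-D3(BJ)/def2-SVP in the gas phase came out 3.2 kcal/mol too high. The blind forecast of -38.0 kcal/mol for the reaction energy in electronic energy between the separate, relaxed molecules of the two sides at ωB97M-V/def2-TZVP//B3LYP-D3(BJ)/def2-SVP in the gas phase came out 9.2 kcal/mol too high.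

Now the kind of energy. Going from electronic energy to electronic energy with zero-point energy at B3LYP-D3(BJ)/def2-SVP in the gas phase raises the barrier, counted from the separated molecules, by 1.7 kcal/mol. The enthalpy of activation is the difference in enthalpy between the transition state and the chosen starting point, thermal energy of motion included. Going from electronic energy to enthalpy at B3LYP-D3(BJ)/def2-SVP in the gas phase moves the barrier, counted from the separated molecules, by 0.9 kcal/mol, which counts as about the same. With the free energy comes a 30.0 kcal/mol barrier in free energy (harmonic, 1 atm) above the separated molecules at ωB97M-V/def2-TZVP//B3LYP-D3(BJ)/def2-SVP in the gas phase. Treating the low modes after Grimme gives a 30.6 kcal/mol barrier in free energy (low modes after Grimme, 1 atm) above the separated molecules at ωB97M-V/def2-TZVP//B3LYP-D3(BJ)/def2-SVP in the gas phase. Changing the standard state of the harmonic value leaves a 28.1 kcal/mol barrier in free energy (harmonic, 1 M) above the separated molecules at ωB97M-V/def2-TZVP//B3LYP-D3(BJ)/def2-SVP in the gas phase.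

Finally the starting point of the count. From the other zero the calculation finds a 17.9 kcal/mol barrier in electronic energy above the complex of the two partners at ωB97M-V/def2-TZVP//B3LYP-D3(BJ)/def2-SVP in the gas phase. At the level of the geometry, counted from the complex of the two partners the barrier in electronic energy at B3LYP-D3(BJ)/def2-SVP in the gas phase is 3.3 kcal/mol higher than counted from the separated molecules. One caution: in a basis of this size each partner borrows the other's basis functions once the two are close, which lowers the complex and the transition state by a few kcal/mol against the separated molecules (basis-set superposition).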